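The forecaster had before it the structures, the bonds that change, the level and the medium, and it had no number of the calculation. The reaction as drawn is `CCC(=O)[C:5]1=[CH:4][C@@H:6](c2ccccc2)[N:1]=[N:2][CH2:8]1>>CCC(=O)[C:5](/[CH:4]=[CH:6]/c1ccccc1)=[CH2:8].[N:1]#[N:2]`. As drawn, from left to right, this step is a retro-Diels-Alder loss of dinitrogen from a 3,6-dihydropyridazine to a diene.

Besides the phenyl group, the reactant holds a six-membered ring with two adjacent nitrogen atoms. Its atoms run C5, C4, C6, N1, N2 and C8, with a double bond between C4 and C5 and another between N1 and N2. C6 carries the phenyl group, C5 carries the acyl group, and C8 is a ring methylene. C6-N1 and C8-N2 break, and N1 and N2 leave as dinitrogen. In the open chain that remains, C5-C8 rises to a double bond, C6-C4 rises to a double bond, and C4-C5 drops to a single bond.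

The forecaster reasoned that the two breaking bonds should differ. Partial breaking of C6-N1 would develop benzylic character that the phenyl ring would stabilize. The forecaster expected C6-N1 to be stretched clearly further than C8-N2 at the transition state. The forecaster thought that the acyl group on C5 should help the C8-N2 side catch up (probably a mistake, as the group sits on the middle carbon of that side's developing allyl unit and is better placed to help C6-N1 break), but that the benzylic side should still lead. The forecaster assumed that the step would be strongly exothermic, since the triple bond of dinitrogen would form. It concluded that both bonds should stretch moderately and that the transition state should lie roughly midway between reactant and product. The forecaster reasoned that the conjugating phenyl and acyl groups should lower the barrier somewhat against an unsubstituted ring.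

The optimised saddle point has a single imaginary frequency of 389i cm-1. Along the path the bonds change in one stage.

How far does each breaking bond stretch? On the phenyl side, the optimised structures set a C6-N1 distance of 1.53 Å at the reactant end of the path against a C6-N1 distance of 1.92 Å at the transition state. The forecast of 2.20 Å for C6-N1 is 0.28 Å longer than the calculated value. On the methylene side, the corresponding pair is a C8-N2 distance of 1.51 Å at the reactant end of the path and a C8-N2 distance of 1.64 Å at the transition state. The forecast of 2.00 Å for C8-N2 is 0.36 Å longer than the calculated value. The motion across the saddle point divides between the two bonds: C6-N1 makes up 73% of the stretching of the two breaking bonds in the imaginary mode, and C8-N2 makes up 27% of the stretching of the two breaking bonds in the imaginary mode.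

The electronic picture of the same structure comes from bond orders and charges. Bond orders are Wiberg bond orders in the IAO basis and charges are IAO charges, at B3LYP-D3(BJ)/def2-SVP. The two bonds on their way out show C6-N1 with a bond order of 0.53 at the transition state and C8-N2 with a bond order of 0.75. The carbon chain shows C6-C4 with a bond order of 1.25, C5-C8 with a bond order of 1.14 and C4-C5 with a bond order of 1.55, and the leaving unit has N2-N1 with a bond order of 2.29. The phenyl-bearing carbon goes from -0.06 e on C6 at the reactant end of the path to -0.09 e on C6 at the transition state. The methylene carbon goes from -0.19 e on C8 at the reactant end of the path to -0.19 e on C8 at the transition state.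

Where on the path does the saddle point lie? C6-N1 has made 42% of its change in bond order, and C8-N2 has made 20% of its change in bond order. The structure has a synchronicity of 0.66 at the transition state. The two breaking bonds have made 31% of their change in bond order on average at the transition state. The blind forecast that the transition state would be central does not hold: the transition state is early.

How high is the step? What follows is electronic energy at ωB97X-D/def2-SVP on geometries from B3LYP-D3(BJ)/def2-SVP in the gas phase wherever nothing else is named, with each barrier counted from the minimum at the reactant end of the path. On the question of the medium, going from the gas phase to the SMD (solvation model based on density) continuum model of toluene at B3LYP-D3(BJ)/def2-SVP, in electronic energy, moves the barrier, counted from the reactant at its lowest located minimum, by 0.4 kcal/mol, which counts as about the same. For the polar medium, going from the gas phase to the SMD (solvation model based on density) continuum model of acetonitrile at B3LYP-D3(BJ)/def2-SVP, in electronic energy, moves the barrier, counted from the reactant at its lowest located minimum, by 0.6 kcal/mol, which counts as about the same. Across the methods, the barrier in electronic energy above the minimum at the reactant end of the path in the gas phase, always with the saddle point and the minima on both sides as optimised at B3LYP-D3(BJ)/def2-SVP, comes to 4.4 kcal/mol at B3LYP-D3(BJ)/def2-SVP, 7.2 kcal/mol at M06-2X/def2-TZVP, 7.7 kcal/mol at PBE0-D3(BJ)/def2-SVP, 8.6 kcal/mol at ωB97X-D/def2-TZVP and 10.0 kcal/mol at ωB97X-D/def2-SVP. The blind forecast of 30.0 kcal/mol for the barrier in electronic energy above the minimum at the reactant end of the path at ωB97X-D/def2-SVP//B3LYP-D3(BJ)/def2-SVP in the gas phase lies 20.0 kcal/mol over the calculated value.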